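On the left of `Cc1cc(F)c[n:6]c1.C[C:3](=[O:7])[O:4][OH:5]>>Cc1cc(F)c[n+:6]([O-:5])c1.C[C:3]([OH:7])=[O:4]` stand a pyridine and a peracid, and the groups around the reacting atoms can be read straight off the drawing. N6 is the ring nitrogen and carries no substituent. Both ring atoms beside it are carbons bearing hydrogen, and the methyl group and the fluorine sit on the ring carbons one position away from those, one on each side. In the peracid, O5 carries H5 and is bonded to O4. O4 sits on C3, which also holds O7 as a carbonyl oxygen and a methyl group. Across the arrow, N6-O5 forms and H5-O7 forms, while O5-H5 breaks and O5-O4 breaks. That makes two bonds formed and two broken. C3-O7 drops to a single bond and O4-C3 rises to a double bond, so H5 ends up on O7, and N6 ends up with a positive formal charge, with O5 negative on it.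

The step drawn here, read from left to right, is an oxidation of a pyridine at nitrogen to its N-oxide by a peracid.

The saddle point of this step and the minima on both sides were optimised at B3LYP-D3(BJ)/def2-SVP, and each of the other levels below is a single point on those same geometries. Anyone lifting a barrier out of a paper for planning has to carry its level along with it. So the questions for a working chemist are plain. How high is the barrier at the geometry's own level? What does the reaction energy come to there? And how large a shift comes with each other level, for these structures and this one saddle point?

Unless the sentence names something else, read every energy as electronic energy at B3LYP-D3(BJ)/def2-SVP in the gas phase and every barrier as measured from the separated molecules. The calculation puts the step at a barrier that comes to 13.4 kcal/mol in electronic energy above the separated molecules at B3LYP-D3(BJ)/def2-SVP in the gas phase. For the reaction from starting materials to products, it has a -25.0 kcal/mol reaction energy in electronic energy between the separate, relaxed molecules of the two sides at B3LYP-D3(BJ)/def2-SVP in the gas phase.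

The first single point changes only the basis set. That one gives a barrier that comes to 13.3 kcal/mol in electronic energy above the separated molecules at B3LYP-D3(BJ)/6-31G(d)//B3LYP-D3(BJ)/def2-SVP in the gas phase. Its balance across the arrow is a -21.9 kcal/mol reaction energy in electronic energy between the separate, relaxed molecules of the two sides at B3LYP-D3(BJ)/6-31G(d)//B3LYP-D3(BJ)/def2-SVP in the gas phase. Set against B3LYP-D3(BJ)/def2-SVP, B3LYP-D3(BJ)/6-31G(d)//B3LYP-D3(BJ)/def2-SVP moves the barrier, counted from the separated molecules, by 0.1 kcal/mol: the two values count as about the same; both barriers are in electronic energy in the gas phase.

The next single point changes functional and basis set at once. Here the step has a barrier that comes to 23.9 kcal/mol in electronic energy above the separated molecules at ωB97M-V/def2-TZVP//B3LYP-D3(BJ)/def2-SVP in the gas phase. The same structures then show a -21.1 kcal/mol reaction energy in electronic energy between the separate, relaxed molecules of the two sides at ωB97M-V/def2-TZVP//B3LYP-D3(BJ)/def2-SVP in the gas phase. Set against B3LYP-D3(BJ)/def2-SVP, ωB97M-V/def2-TZVP//B3LYP-D3(BJ)/def2-SVP raises the barrier, counted from the separated molecules, by 10.5 kcal/mol; both barriers are in electronic energy in the gas phase.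

One further functional remains, on that same basis set. It yields a barrier that comes to 23.5 kcal/mol in electronic energy above the separated molecules at ωB97X-D/def2-TZVP//B3LYP-D3(BJ)/def2-SVP in the gas phase. Its balance across the arrow is a -24.3 kcal/mol reaction energy in electronic energy between the separate, relaxed molecules of the two sides at ωB97X-D/def2-TZVP//B3LYP-D3(BJ)/def2-SVP in the gas phase. Set against B3LYP-D3(BJ)/def2-SVP, ωB97X-D/def2-TZVP//B3LYP-D3(BJ)/def2-SVP raises the barrier, counted from the separated molecules, by 10.1 kcal/mol; both barriers are in electronic energy in the gas phase.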